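The forecaster saw the two drawn structures, the list of bonds that change, the level and the medium, and no number of any calculation. The step is `C[C:6]([CH:4](O)[C:7](=O)O)=[C:9]=N>>[H]/N=[C:9]([C:7](=O)O)/[C:6](C)=[CH:4]\O`. In the reactant `C[C:6](=[C:9]=N)[CH:4](O)[C:7](=O)O`, the carboxyl carbon C7 is bonded to C4, which also bears a hydroxyl group and a hydrogen. C4 is bonded to C6, C6 carries a methyl group, and C6 is doubly bonded to C9, the middle carbon of a cumulated unit that closes with nitrogen. In the product `[H]/N=[C:9]([C:7](=O)O)/[C:6](C)=[CH:4]\O`, the carboxyl group sits on C9. Between the two pictures C7-C4 breaks and C7-C9 forms. As drawn, C9-C6 drops to a single bond, and C6-C4 rises to a double bond. The four reacting atoms C7, C4, C6 and C9 form a ring at the transition state.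

From the structures the forecaster reasoned that C9 should take up a migrating carbon that bears a carbonyl group. It reasoned that C4 could release the carboxyl group, since the electrons left behind would go into a new double bond to C6 next to the hydroxyl oxygen. The forecaster expected the bridging of C4 and C9 by one carbon in a small cyclic arrangement to be costly. It thought that the carbonyl group on C7 and the hydroxyl group on C4 would spread charge in the bridged geometry, and that an energy release in the step would bring the barrier down further. For the geometry, the forecaster pictured two long partial bonds to C7, and it expected the breaking bond to be the shorter of the two, since the migrating group would not yet have committed to the new site. On the character of the saddle point, the forecaster concluded that it would be central.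

The geometry comes before the energies. At the saddle point the calculation gives lengths of 2.18 Å for C7-C4 and 1.96 Å for C7-C9 at the transition state. The forecast that the breaking bond would be the shorter of the two does not hold. A word on terms is needed for what follows: by bond order is meant the Wiberg bond order in the IAO basis, by charge the IAO charge, at B3LYP-D3(BJ)/def2-SVP on the data set's geometries. For the two bonds to the migrating carbon the calculation gives a bond order of 0.33 for C7-C4 at the transition state and a bond order of 0.43 for C7-C9. Along the three-carbon backbone it gives a bond order of 1.50 for C9-C6 and a bond order of 1.17 for C6-C4. On how much of its change each bond to C7 has made: C7-C4 has made 65% of its change in bond order, and C7-C9 has made 46% of its change in bond order. As for the pair: on average the two forming and breaking bonds stand at 56% of their change in bond order. The charges found there are C7 with a charge of 0.37 e, C9 with a charge of 0.17 e and C4 with a charge of 0.15 e.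

The question of height remains, and it needs a convention: unless something else is named, an energy here is an electronic energy at B3LYP-D3/TZVP in the gas phase, and a barrier is counted from the reactant as the data set optimised it on its own. The energies are the RGD1 data set's own, at B3LYP-D3/TZVP; the set assigned the saddle point to this reaction with a trained classifier and reports no path followed from it at a DFT level; bond orders and charges are ours, at B3LYP-D3(BJ)/def2-SVP on the data set's geometries. The data set lists this step in the opposite direction: the side told here as the reactant is the one that it lists as the product, and the barrier told here is counted from the data set's own energies of the saddle point and of that side. For the shift of the carboxyl group the calculation gives a barrier in electronic energy at B3LYP-D3/TZVP in the gas phase (above the reactant as the data set optimised it on its own) that comes to 68.5 kcal/mol. Between the two sides it gives a -5.3 kcal/mol reaction energy in electronic energy at B3LYP-D3/TZVP in the gas phase (between the molecules of the two sides, each as the data set optimised it on its own). For the back reaction it gives a 73.8 kcal/mol reverse barrier in electronic energy at B3LYP-D3/TZVP in the gas phase (above the product as the data set optimised it on its own).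

The verdicts can now be taken item by item. On the character of the saddle point: the blind forecast that the transition state would be central holds: the saddle point is central. On the breaking bond: the blind forecast of 2.05 Å for C7-C4 at the transition state was 0.13 Å too short, which counts as a hit. On the forming bond: the forecast of 2.15 Å for C7-C9 was 0.19 Å too long. On the barrier: the blind forecast of 36.0 kcal/mol for the barrier in electronic energy at B3LYP-D3/TZVP in the gas phase (above the reactant as the data set optimised it on its own) was 32.5 kcal/mol too low.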